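`CC(C)[C:7](=O)[O:9]/[C:3](C)=[CH:4]\[C:2](C)=[N:6]\C`

An isopropyl group and a carbonyl oxygen sit on C7, a methyl group sits on N6, and C2 and C3 each bear a methyl group in the reaction `CC(C)[C:7](=O)[O:9]/[C:3](C)=[CH:4]\[C:2](C)=[N:6]\C>>CC(C)[C:7](=O)[N:6](C)/[C:2](C)=[CH:4]\[C:3](C)=[O:9]`. The step drawn here, read from left to right, is a 1,5-shift of an acyl group from oxygen to nitrogen. The reactant `C/[N:6]=[C:2](C)/[CH:4]=[C:3](/C)[O:9][C:7](=O)C(C)C` holds C7 in an ester group: C7 carries its carbonyl oxygen, the isopropyl group and O9, and O9 links C7 to C3. Besides O9 and its methyl group, C3 carries a double bond to C4. C4 bears one hydrogen and is joined by a single bond to C2. C2 carries its methyl group and a double bond to N6, and N6 bears a methyl group and no hydrogen. The five atoms O9, C3, C4, C2 and N6 thus form an open chain with C7 attached at the O9 end. As drawn, O9 and C2 stand cis across the double bond between C3 and C4, and the methyl group on N6 stands trans to C4 across the double bond between C2 and N6. At C7, N6-C7 forms and O9-C7 breaks, while C7 keeps its carbonyl oxygen and its isopropyl group. Along the chain, C2-C4 rises to a double bond and C3-O9 rises to a double bond, while N6-C2 drops to a single bond and C4-C3 drops to a single bond. No hydrogen changes its atom, and reactant and product are isomers. The product `C[C:3](=[O:9])/[CH:4]=[C:2](/C)[N:6](C)[C:7](=O)C(C)C` has N6 as an amide nitrogen bearing C7, C2 and its methyl group, and O9 as a ketone oxygen on C3. As drawn, N6 and C3 stand cis across the new double bond between C2 and C4. Counted from the reactant at its lowest located minimum; in this class one molecule passes through the saddle point; all at B3LYP-D3(BJ)/def2-SVP, geometries and harmonic frequencies too, as an ideal gas at 298.15 K and 1 atm. Added here are the changes in zero-point energy and thermal enthalpy and the entropy term, which is minus the temperature times the change in entropy. In electronic energy 6.0 kcal/mol, in free energy 7.5 kcal/mol: this reaction's correction comes to +1.5 kcal/mol. The entropy term alone comes to +2.3 kcal/mol: a single molecule keeps its translation and nearly all its rotation on the way to the saddle point. In the 96 reactions counted for this class the median correction is +2.0 kcal/mol, four in five from +1.2 kcal/mol to +2.5 kcal/mol; here it lies inside that range. A margin of 0.8 kcal/mol around the electronic barrier plus 2.0 kcal/mol took in at least four in five of these reactions: keep it for a further reaction. This reaction's own sum, 8.0 kcal/mol, misses the computed 7.5 kcal/mol by 0.5 kcal/mol: inside the margin.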